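The question is how high the barrier of this step stands and what that number depends on.

In `C[C:5](C)=[S+:8][O-:7]`, C5 carries two methyl groups and is double-bonded to S8, and S8 bears O7. In `C[C:1]#[C:3]c1cccc(C#N)c1`, C1 carries a methyl group and C3 carries an aryl ring with a cyano group in the meta position. The whole step is drawn as `C[C:5](C)=[S+:8][O-:7].C[C:1]#[C:3]c1cccc(C#N)c1>>C[C:5]1(C)[S:8][O:7][C:3](c2cccc(C#N)c2)=[C:1]1C`. Two bonds form, C5-C1 and O7-C3. The product holds a five-membered ring. C1-C3 is drawn triple on the left and double on the right, and C5-S8 is drawn double on the left and single on the right.

As drawn, from left to right, this step is a 1,3-dipolar cycloaddition of a sulfine (a thiocarbonyl oxide) to an alkyne.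

The forecaster reasoned that an alkyne should react less readily than an electron-poor alkene. It also reasoned that the methyl groups on C5 and C1 should hinder the approach and that the linear alkyne would have to bend. The forecaster judged that these costs should set the height of the barrier. For the end of the path the forecaster expected a clear release of energy. It reasoned that trading pi bonds for new single bonds should pay for that release and that a ring with a conjugated double bond should add to it. It also thought that the sulfur-oxygen single bond and the quaternary carbon should temper the gain.

Now to the energies. Unless something else is named, an energy here is an electronic energy at ωB97M-V/def2-TZVP on geometries from B3LYP-D3(BJ)/def2-SVP in the gas phase, and a barrier is counted from the separated molecules. The calculation gives a 26.0 kcal/mol barrier in electronic energy above the separated molecules at ωB97M-V/def2-TZVP//B3LYP-D3(BJ)/def2-SVP in the gas phase. The blind forecast of 20.0 kcal/mol for the barrier in electronic energy above the separated molecules at ωB97M-V/def2-TZVP//B3LYP-D3(BJ)/def2-SVP in the gas phase was 6.0 kcal/mol too low.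

The same saddle point gets a number that depends on the method applied to the same geometries. The barrier in electronic energy above the separated molecules in the gas phase, always with the saddle point and the minima on both sides as optimised at B3LYP-D3(BJ)/def2-SVP, comes to 16.0 kcal/mol at B3LYP-D3(BJ)/def2-SVP, 26.0 kcal/mol at B3LYP/6-31G(d), 21.2 kcal/mol at M06-2X/6-311+G(d,p), 22.7 kcal/mol at PBE0-D3(BJ)/def2-TZVP and 26.0 kcal/mol at ωB97M-V/def2-TZVP. Each of these can also be put as a shift. Set against B3LYP-D3(BJ)/def2-SVP, B3LYP/6-31G(d)//B3LYP-D3(BJ)/def2-SVP raises the barrier, counted from the separated molecules, by 10.0 kcal/mol, both in electronic energy in the gas phase. Next, set against B3LYP-D3(BJ)/def2-SVP, M06-2X/6-311+G(d,p)//B3LYP-D3(BJ)/def2-SVP raises the barrier, counted from the separated molecules, by 5.2 kcal/mol, both in electronic energy in the gas phase. In the same comparison, set against B3LYP-D3(BJ)/def2-SVP, PBE0-D3(BJ)/def2-TZVP//B3LYP-D3(BJ)/def2-SVP raises the barrier, counted from the separated molecules, by 6.7 kcal/mol, both in electronic energy in the gas phase.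

The medium comes last. Going from the gas phase to a conductor-like polarizable continuum model of acetonitrile at B3LYP-D3(BJ)/def2-SVP, in electronic energy, raises the barrier, counted from the separated molecules, by 2.2 kcal/mol, while going from the gas phase to the SMD (solvation model based on density) continuum model of acetonitrile at B3LYP-D3(BJ)/def2-SVP, in electronic energy, raises the barrier, counted from the separated molecules, by 2.5 kcal/mol. In the second solvent, going from the gas phase to a conductor-like polarizable continuum model of toluene at B3LYP-D3(BJ)/def2-SVP, in electronic energy, raises the barrier, counted from the separated molecules, by 1.2 kcal/mol, and going from the gas phase to the SMD (solvation model based on density) continuum model of toluene at B3LYP-D3(BJ)/def2-SVP, in electronic energy, raises the barrier, counted from the separated molecules, by 2.3 kcal/mol.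

What remains is where the step leads, the ring of `CC1=C(c2cccc(C#N)c2)OSC1(C)C`. The step ends with a reaction energy of -38.5 kcal/mol in electronic energy between the minima at the two ends of the path at ωB97M-V/def2-TZVP//B3LYP-D3(BJ)/def2-SVP in the gas phase. The same path carries a reaction energy of -44.6 kcal/mol in electronic energy between the minima at the two ends of the path at B3LYP-D3(BJ)/def2-SVP in the gas phase. The step also has a reaction energy of -45.1 kcal/mol in electronic energy between the separate, relaxed molecules of the two sides at ωB97M-V/def2-TZVP//B3LYP-D3(BJ)/def2-SVP in the gas phase. The blind forecast of -36.0 kcal/mol for the reaction energy in electronic energy between the separate, relaxed molecules of the two sides at ωB97M-V/def2-TZVP//B3LYP-D3(BJ)/def2-SVP in the gas phase was 9.1 kcal/mol too high.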